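Take the bonds that have to be made and broken in `Fc1cc(F)cc([C:1]#[CH:8])c1.C[B:9](C)[Cl:6]>>C[B:9](C)/[C:1](c1cc(F)cc(F)c1)=[CH:8]\[Cl:6]`: C1-B9 forms, C8-Cl6 forms, and B9-Cl6 breaks. As drawn, from left to right, this step is a haloboration of an alkyne, boron and the halogen adding to one side over four centres.

What do you see on each side? On the left, C1 and C8 are the two ends of a triple bond. C1 carries a phenyl ring with two fluorine atoms, and C8 carries one hydrogen. B9 carries two methyl groups and Cl6. On the right, C1 holds B9 and the ring, C8 holds Cl6 and its hydrogen, and C1-C8 is drawn as a double bond. So the chlorine has changed partners: it leaves boron and ends on the terminal carbon, while boron ends on the carbon that bears the ring.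

Now, what do you want to know about this step? How high is its barrier? And when somebody tells you "the barrier", which number do they mean? One saddle point can be quoted as several numbers, all of them correct. Does the number move when the method changes on the same geometries? Does it move when a continuum surrounds the molecules?

We need a convention before any number: the level is ωB97M-V/def2-TZVP//B3LYP-D3(BJ)/def2-SVP in the gas phase, the energies are given in electronic energy and a barrier is counted from the separated molecules, unless something else is named. On that footing, the calculation finds a barrier of 21.4 kcal/mol at ωB97M-V/def2-TZVP//B3LYP-D3(BJ)/def2-SVP in the gas phase, in electronic energy, above the separated molecules.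

Now keep every geometry as it is and change the method. The barrier in electronic energy above the separated molecules in the gas phase, always with the saddle point and the minima on both sides as optimised at B3LYP-D3(BJ)/def2-SVP, comes to 19.4 kcal/mol at B3LYP-D3(BJ)/def2-SVP, 21.0 kcal/mol at M06-2X/6-31G(d), 18.3 kcal/mol at PBE0-D3(BJ)/def2-TZVP, 22.5 kcal/mol at ωB97X-D/6-311+G(d,p) and 21.4 kcal/mol at ωB97M-V/def2-TZVP.

How does each method stand against the one that produced the geometries? Take them one by one. In electronic energy in the gas phase, the change from B3LYP-D3(BJ)/def2-SVP to M06-2X/6-31G(d)//B3LYP-D3(BJ)/def2-SVP raises the barrier, counted from the separated molecules, by 1.6 kcal/mol. Next, in electronic energy in the gas phase, the change from B3LYP-D3(BJ)/def2-SVP to PBE0-D3(BJ)/def2-TZVP//B3LYP-D3(BJ)/def2-SVP lowers the barrier, counted from the separated molecules, by 1.1 kcal/mol. Then in electronic energy in the gas phase, the change from B3LYP-D3(BJ)/def2-SVP to ωB97X-D/6-311+G(d,p)//B3LYP-D3(BJ)/def2-SVP raises the barrier, counted from the separated molecules, by 3.1 kcal/mol.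

Now put a continuum around the molecules. Does the barrier move? You have two solvents here, each with two models. Going from the gas phase to a conductor-like polarizable continuum model of acetonitrile at B3LYP-D3(BJ)/def2-SVP, in electronic energy, moves the barrier, counted from the separated molecules, by 0.4 kcal/mol: the two values count as about the same. Beside it, going from the gas phase to the SMD (solvation model based on density) continuum model of acetonitrile at B3LYP-D3(BJ)/def2-SVP, in electronic energy, moves the barrier, counted from the separated molecules, by 0.4 kcal/mol: the two values count as about the same. For the other solvent, going from the gas phase to a conductor-like polarizable continuum model of toluene at B3LYP-D3(BJ)/def2-SVP, in electronic energy, moves the barrier, counted from the separated molecules, by 0.1 kcal/mol: the two values count as about the same. Beside that, going from the gas phase to the SMD (solvation model based on density) continuum model of toluene at B3LYP-D3(BJ)/def2-SVP, in electronic energy, moves the barrier, counted from the separated molecules, by 0.1 kcal/mol: the two values count as about the same.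

Where does the step lead, then? The step has a reaction energy of -7.3 kcal/mol at B3LYP-D3(BJ)/def2-SVP in the gas phase, in electronic energy, between the minima at the two ends of the path. It has a reaction energy of -5.6 kcal/mol at ωB97M-V/def2-TZVP//B3LYP-D3(BJ)/def2-SVP in the gas phase, in electronic energy, between the minima at the two ends of the path.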